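Look at the atoms that react here and ask which groups sit on them or next to them: `Fc1c(F)c(F)c([C:6]2=[CH:7][CH2:5]C[CH2:1]2)c(F)c1F>>Fc1c(F)c(F)c([C:6]2=[CH:1]C[CH:5]=[CH:7]2)c(F)c1F.[H][H]`. The step drawn here, read from left to right, is a loss of dihydrogen from a five-membered ring (a 1,4-elimination across the ring).

What is the reactant? It is a cyclopentene, `Fc1c(F)c(F)c([C:6]2=[CH:7][CH2:5]C[CH2:1]2)c(F)c1F`, and its ring carbon C6 carries a pentafluorophenyl group, a benzene ring with fluorine on each of its five free positions. C6 is joined by the ring double bond to C7, which bears one hydrogen. The aryl group therefore stands directly on one end of the alkene.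

What flanks that alkene? Next to C7 you find C5, a methylene carbon, and next to C6 you find C1, also a methylene carbon. Between C5 and C1 lies the third methylene of the ring, an unlabelled carbon that takes no part in the bond changes. Neither C1 nor C5 bears anything beyond hydrogen and its ring neighbours.

Which hydrogens leave? Each of these two methylene carbons gives up one: H5 comes from C5 and H1 comes from C1, and each carbon keeps its other hydrogen. Two bonds break, H5-C5 and C1-H1, and one forms, H5-H1, which gives you dihydrogen, `[H][H]`.

And the ring carbons? C5-C7 rises to a double bond, C6-C1 rises to a double bond, and C7-C6 drops to a single bond. The product, `Fc1c(F)c(F)c([C:6]2=[CH:1]C[CH:5]=[CH:7]2)c(F)c1F`, is a cyclopentadiene: C1 and C5 now bear one hydrogen each, and the pentafluorophenyl group stands on C6, a carbon of the diene.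

Counted from the reactant at its lowest located minimum: electronic energies, gas phase, geometries from B3LYP-D3(BJ)/def2-SVP throughout. This step's barrier is 61.1 kcal/mol at B3LYP-D3(BJ)/def2-SVP and 61.4 kcal/mol at B3LYP-D3(BJ)/def2-TZVP: it moves by +0.3 kcal/mol. For that change the class's median is +0.9 kcal/mol over 149 steps computed alike; eight of ten lie between +0.3 kcal/mol and +1.7 kcal/mol; this step lies at the lower edge of that span. In eight of ten or more of these steps the class's median, added to the barrier at B3LYP-D3(BJ)/def2-SVP, gave the barrier at B3LYP-D3(BJ)/def2-TZVP to within 0.8 kcal/mol: on a next step of the class computed alike allow for that much. For this step too the sum came within the allowance: 62.0 kcal/mol, 0.6 kcal/mol from its barrier at B3LYP-D3(BJ)/def2-TZVP.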